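How high is the climb from two small molecules to the ring they make? Here is the reaction as drawn: `CC(=O)[C:5]#[N+:7][S-:2].O=S(=O)(c1ccc(Cl)cc1)[C:8]#[N:6]>>CC(=O)[c:5]1[n:7][s:2][c:8](S(=O)(=O)c2ccc(Cl)cc2)[n:6]1`. The step drawn here, read from left to right, is a 1,3-dipolar cycloaddition of a nitrile sulfide to a nitrile. Partner A is `CC(=O)[C:5]#[N+:7][S-:2]`, which bears S2, C5 and N7, and partner B is `[N:6]#[C:8]S(=O)(=O)c1ccc(Cl)cc1`, which bears N6 and C8.

Start with the drawing, as you would at the board. Two bonds have to form: C5-N6 and S2-C8. The sulfur end of partner A has to find C8, and its carbon end, C5, has to find N6. C5-N7 and N6-C8 are drawn as triple bonds on the left and sit inside the ring on the right, and neither comes apart. The product is a five-membered ring. C5 carries the acetyl group, and C8 carries the sulfonyl group with its chlorophenyl ring, so both carbons that react have a substituent right next to them.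

That leaves some plain questions. Do the two new bonds arrive in a single pass, or is there a stop on the way? How far apart are the reacting atoms at the saddle point? Which partner gives electrons, and what does it cost to bend each molecule into shape?

On the first, the path runs in one stage. At the saddle point the optimised structure has lengths of 2.32 Å for C5-N6 and 2.46 Å for S2-C8 at the transition state. The finished ring has a C5-N6 distance of 1.37 Å at the product end of the path and an S2-C8 distance of 1.74 Å.

How far have the bonds come? A note on the measure: charges are IAO charges and bond orders are Wiberg bond orders in the IAO basis, at B3LYP-D3(BJ)/def2-SVP. The transition state has C5-N6 with a bond order of 0.18 at the transition state and S2-C8 with a bond order of 0.29. Of the two drawn triple bonds, it has C5-N7 with a bond order of 2.25 and N6-C8 with a bond order of 2.61. The two forming bonds have made 18% of their change in bond order on average, and the saddle point is early.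

Now the electrons. Partner A has given up 0.21 e of charge at the transition state, and partner B has taken up 0.21 e of charge at the transition state. The frontier orbitals give a second look at the same question: the gap from the HOMO of partner B to the LUMO of partner A at B3LYP-D3(BJ)/def2-SVP, 5.2 eV, is larger than the gap from the HOMO of partner A to the LUMO of partner B at B3LYP-D3(BJ)/def2-SVP, 4.1 eV.

Next comes the cost of getting into shape. Energies are given in electronic energy at ωB97M-V/def2-TZVP//B3LYP-D3(BJ)/def2-SVP in the gas phase, unless something else is named, and a barrier is counted from the separated molecules. For the bending itself, the electronic distortion energy of partner B at B3LYP-D3(BJ)/def2-SVP in the gas phase, 5.6 kcal/mol, is smaller than that of partner A, 10.7 kcal/mol. Against that bending cost stands an electronic interaction energy of -21.0 kcal/mol between the two distorted partners at the transition state at B3LYP-D3(BJ)/def2-SVP in the gas phase.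

So how high is the climb? The calculation finds a barrier of 5.9 kcal/mol in electronic energy above the complex of the two partners at ωB97M-V/def2-TZVP//B3LYP-D3(BJ)/def2-SVP in the gas phase. The same saddle point also carries a barrier of -0.2 kcal/mol in electronic energy above the separated molecules at ωB97M-V/def2-TZVP//B3LYP-D3(BJ)/def2-SVP in the gas phase. Counted from the separated molecules this barrier is negative: the two first bind to a complex 6.1 kcal/mol below them, and the saddle point still lies below where they started.

And where does the step end? The ring comes out with a reaction energy in electronic energy between the separate, relaxed molecules of the two sides at ωB97M-V/def2-TZVP//B3LYP-D3(BJ)/def2-SVP in the gas phase that comes to -68.2 kcal/mol.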